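What could the forecaster see, and what was hidden from it? It saw the drawn structures, the list of bonds that change, and the method; it saw no number. The reactant is `C=N[O:1][CH2:9][O:4][C:8](=C)N`. Here the methylene carbon C9 sits between the two oxygens O1 and O4, and O4 carries C8, a carbon that also bears an amino group and a terminal methylene group. The products are `[O:4]=[CH2:9]` and `C=N[O:1][C:8](=C)N`. Set side by side, the drawings say that C8-O1 forms, C8-O4 breaks and C9-O1 breaks. The reacting atoms O1, C9, O4 and C8 make a ring of four at the saddle point.

What did the forecaster make of this? The forecaster reasoned that a ring of four atoms would give poor orbital overlap, so the barrier should be costly. It thought the substituents would soften this, since positive character growing on C8 could spread onto the nitrogen lone pair and, it mistakenly supposed, the neighbouring double bond; in fact that π bond is C8's own and lies at right angles to the orbital being emptied. It also held that the carbonyl bond gained by the departing fragment should make O4 a reasonable leaving partner. The forecaster concluded that the barrier should sit in the middle of the range it assumed for four-centre eliminations. On geometry, it expected both breaking bonds to be stretched but still holding. It guessed that C8-O4 would be the longer of the two because, in the forecaster's view, the amino-stabilised carbon would let go more readily. The forecaster pictured a transition state standing between the two sides in character, a central one.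

What has to be known before anything else? The geometry of the saddle point. The calculation gives C8-O1 at 2.18 Å and C8-O4 at 2.14 Å and C9-O1 at 1.65 Å at the transition state. How much bonding remains at those distances? A definition is needed here: by bond order is meant the Wiberg bond order in the IAO basis, by charge the IAO charge, at B3LYP-D3(BJ)/def2-SVP on the data set's geometries. The calculation then gives a bond order of 0.25 for C8-O4 at the transition state and a bond order of 0.63 for C9-O1. On how far each has come: C8-O4 has made 74% of its change in bond order, and C9-O1 has made 31% of its change in bond order. For the new bond, C8-O1 has made 21% of its change in bond order. As an overall measure, on average the three forming and breaking bonds stand at 42% of their change in bond order.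

How high is the saddle point? That question needs a convention: barriers are counted from the reactant as the data set optimised it on its own; unless something else is named they are given in electronic energy, in the gas phase, at B3LYP-D3/TZVP. The energies are the RGD1 data set's own, at B3LYP-D3/TZVP; the set assigned the saddle point to this reaction with a trained classifier and reports no path followed from it at a DFT level; bond orders and charges are ours, at B3LYP-D3(BJ)/def2-SVP on the data set's geometries. The calculation gives a barrier of 64.9 kcal/mol in electronic energy at B3LYP-D3/TZVP in the gas phase (above the reactant as the data set optimised it on its own). What does the step cost overall? The calculation gives a reaction energy of 16.6 kcal/mol in electronic energy at B3LYP-D3/TZVP in the gas phase (between the molecules of the two sides, each as the data set optimised it on its own). For the back reaction it gives a reverse barrier of 48.2 kcal/mol in electronic energy at B3LYP-D3/TZVP in the gas phase (above the separate products, each as the data set optimised it on its own).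

Now the guesses, one at a time. On the bond from C8 to the departing oxygen: the blind forecast of 2.05 Å for C8-O4 at the transition state came out 0.09 Å too short, which counts as a hit. On the bond at the methylene carbon: the forecast of 1.95 Å for C9-O1 came out 0.30 Å too long. On the character of the saddle point: the blind forecast that the transition state would be central holds: this is a central transition state. On the height: the blind forecast of 45.0 kcal/mol for the barrier in electronic energy at B3LYP-D3/TZVP in the gas phase (above the reactant as the data set optimised it on its own) came out 19.9 kcal/mol too low.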